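From `C[C:8](=[O:6])[C:4](C1CCCC1)=[C:2]=[O:5].C[CH:3]=[O:1]>>C[C:8]1=[C:4](C2CCCC2)[C:2](=[O:5])[O:1][C@@H:3](C)[O:6]1`, the bonds to make are O6-C3 and C2-O1, two new single bonds, and no bond breaks outright.

As drawn, from left to right, this step is a [4+2] cycloaddition of an alpha-oxoketene with a carbonyl compound to a 1,3-dioxin-4-one.

Note to self, the left-hand molecule first. C4 carries a cyclopentyl group and has a double bond to C2, and C2 has a double bond to O5: that is the ketene part. C4 also carries C8, a ketone carbon with a methyl group and a double bond to O6. Read along the chain, O6, C8, C4 and C2 make the four-atom unit of the cycloaddition, with O6 and C2 as its ends.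

The right-hand molecule is acetaldehyde. C3 carries a methyl group and one hydrogen and has a double bond to O1, so C3 and O1 make the two-atom unit.

The pairing is crosswise by element: the ketone oxygen O6 bonds to the aldehyde carbon C3, and the ketene carbon C2 bonds to the aldehyde oxygen O1. Three drawn bonds lose their double-bond status. O6-C8 drops to a single bond. C4-C2 drops to a single bond. C3-O1 drops to a single bond. Meanwhile C8-C4 rises to a double bond. O5 stays on C2 in both drawings. Nothing leaves: the product holds every atom of both molecules.

New in the product is a six-membered ring of four carbons and two oxygens, closed by O6-C3 and C2-O1. C3 now bears two ring oxygens, O1 and O6, beside its methyl group and hydrogen, and it is a stereocentre, drawn as one configuration. C2 now bears O1 and keeps O5 as a carbonyl oxygen outside the ring. The ring's carbon-carbon double bond carries the methyl group on C8 and the cyclopentyl group on C4.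

In this class two molecules meet at the saddle point; level, geometries and harmonic frequencies: B3LYP-D3(BJ)/def2-SVP; ideal gases, 298.15 K, 1 atm each; barriers count from the separated molecules. From electronic to Gibbs free energy a barrier adds three changes: zero-point energy, thermal enthalpy, and entropy times minus the temperature. The barrier goes from 2.9 kcal/mol in electronic energy to 16.7 kcal/mol in free energy: by +13.8 kcal/mol. Two molecules become one unit at the saddle point, so free motion turns into vibration: the entropy term alone comes to +12.8 kcal/mol. Four in five of 66 counted reactions of the class show a correction from +14.0 kcal/mol to +16.2 kcal/mol, median +15.2 kcal/mol; here it lies under that range. For a further reaction of the class: its electronic barrier plus 15.2 kcal/mol, margin 1.2 kcal/mol: enough in at least four of five counted reactions. This reaction's own sum, 18.1 kcal/mol, misses the computed 16.7 kcal/mol by 1.4 kcal/mol: outside the margin.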